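Two bonds are at stake in `CC[B:5](CC)[C@@H:2]1[CH:7]=[CH:4][CH:8]=[C:3]1OC>>CC[B:5](CC)[C@H:7]1[CH:2]=[C:3](OC)[CH:8]=[CH:4]1`: B5-C2 breaks and B5-C7 forms. The boron atom, with its two ethyl groups, passes from C2 to C7, its neighbour in the five-membered ring. As drawn, from left to right, this step is a [1,5]-sigmatropic shift of a boryl group around a cyclopentadiene ring.

The drawn double bonds move as well. C7-C4 drops to a single bond, and C8-C3 drops to a single bond. C2-C3 rises to a double bond, and C4-C8 rises to a double bond. The methoxy group stays on C3 throughout.

The saddle point and the minima on both sides of it were optimised at B3LYP-D3(BJ)/def2-SVP. Every other level here is a single point on those structures. Two questions stay open. How high is the barrier at each level? And how far apart do the numbers lie?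

For the energies that come now, unless the sentence names something else, read every energy as electronic energy at B3LYP-D3(BJ)/def2-SVP in the gas phase and every barrier as measured from the reactant at its lowest located minimum. Passing the boron atom from C2 to C7 costs a 2.9 kcal/mol barrier above the reactant at its lowest located minimum, in electronic energy at B3LYP-D3(BJ)/def2-SVP in the gas phase. A change of basis set alone yields a 3.5 kcal/mol barrier above the reactant at its lowest located minimum, in electronic energy at B3LYP-D3(BJ)/def2-TZVP//B3LYP-D3(BJ)/def2-SVP in the gas phase. A change of functional alone, on the original basis set, yields a 0.2 kcal/mol barrier above the reactant at its lowest located minimum, in electronic energy at PBE0-D3(BJ)/def2-SVP//B3LYP-D3(BJ)/def2-SVP in the gas phase. The last single point changes both functional and basis set, and it yields a 2.8 kcal/mol barrier above the reactant at its lowest located minimum, in electronic energy at ωB97X-D/def2-TZVP//B3LYP-D3(BJ)/def2-SVP in the gas phase.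

What separates the two ends of the step? The calculation assigns it a 1.0 kcal/mol reaction energy between the reactant and the product, each at its lowest located minimum, in electronic energy at B3LYP-D3(BJ)/def2-SVP in the gas phase. The change of basis set alone comes with a 0.6 kcal/mol reaction energy between the reactant and the product, each at its lowest located minimum, in electronic energy at B3LYP-D3(BJ)/def2-TZVP//B3LYP-D3(BJ)/def2-SVP in the gas phase. The change of functional alone comes with a 0.5 kcal/mol reaction energy between the reactant and the product, each at its lowest located minimum, in electronic energy at PBE0-D3(BJ)/def2-SVP//B3LYP-D3(BJ)/def2-SVP in the gas phase. The last single point comes with a 0.8 kcal/mol reaction energy between the reactant and the product, each at its lowest located minimum, in electronic energy at ωB97X-D/def2-TZVP//B3LYP-D3(BJ)/def2-SVP in the gas phase.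

How far does each single point stand from the barrier at the level of the geometry? For the change of basis set, set against B3LYP-D3(BJ)/def2-SVP, B3LYP-D3(BJ)/def2-TZVP//B3LYP-D3(BJ)/def2-SVP moves the barrier, counted from the reactant at its lowest located minimum, by 0.6 kcal/mol: the two values count as about the same; both barriers are in electronic energy in the gas phase. For the change of functional, set against B3LYP-D3(BJ)/def2-SVP, PBE0-D3(BJ)/def2-SVP//B3LYP-D3(BJ)/def2-SVP lowers the barrier, counted from the reactant at its lowest located minimum, by 2.7 kcal/mol; both barriers are in electronic energy in the gas phase. For the single point that changes both, set against B3LYP-D3(BJ)/def2-SVP, ωB97X-D/def2-TZVP//B3LYP-D3(BJ)/def2-SVP moves the barrier, counted from the reactant at its lowest located minimum, by 0.1 kcal/mol: the two values count as about the same; both barriers are in electronic energy in the gas phase.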